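In `c1n[cH:9][n:2][n:6][cH:5]1.C[C:8]#[C:1]Br>>C[c:8]1[cH:9]nc[cH:5][c:1]1Br.[N:6]#[N:2]` two bonds have to form, C5-C1 and C9-C8, and two have to break, C5-N6 and N2-C9. The ring of `c1[cH:5][n:6][n:2][cH:9]n1` has six atoms, three of them nitrogen. C5 is bonded to N6, N6 to N2 and N2 to C9, so these four atoms make one unbroken stretch of that ring. In `C[C:8]#[C:1]Br` C8 carries the methyl group and C1 the bromine. Once C1 is joined to C5 and C8 to C9, methyl and bromine stand on neighbouring carbons of the new ring of `Cc1cnccc1Br`, and N6 and N2 are gone as `N#N`.

What kind of step is this, as drawn? As drawn, from left to right, this step is a Diels-Alder reaction of a triazine or pyridazine with an alkyne in which dinitrogen leaves in the same kinetic step. From the saddle point the path followed at this level leads down to the aromatic ring and dinitrogen and passes the bicyclic adduct's geometry without stopping at a minimum.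

The saddle point and the minima on both sides were optimised at B3LYP-D3(BJ)/def2-SVP, and every other level here is a single point on those structures. How high is the barrier at each of these levels, and how far does the number differ from one to the next? What does the reaction energy come to at each? Here the level is B3LYP-D3(BJ)/def2-SVP in the gas phase, energies are told in electronic energy and a barrier is measured from the separated molecules, save where something else is named.

Take the shifts first, beginning with a change of basis set alone. Set against B3LYP-D3(BJ)/def2-SVP, B3LYP-D3(BJ)/6-31G(d)//B3LYP-D3(BJ)/def2-SVP lowers the barrier, counted from the separated molecules, by 1.4 kcal/mol; both barriers are in electronic energy in the gas phase.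

Next comes a change of functional, on the basis set of the geometry's own level. Set against B3LYP-D3(BJ)/def2-SVP, PBE0-D3(BJ)/def2-SVP//B3LYP-D3(BJ)/def2-SVP lowers the barrier, counted from the separated molecules, by 2.1 kcal/mol; both barriers are in electronic energy in the gas phase.

That second functional then stands on another basis set. Set against B3LYP-D3(BJ)/def2-SVP, PBE0-D3(BJ)/def2-TZVP//B3LYP-D3(BJ)/def2-SVP moves the barrier, counted from the separated molecules, by 0.5 kcal/mol: the two values count as about the same; both barriers are in electronic energy in the gas phase.

A third functional remains, again on the basis set of the geometry's own level. Set against B3LYP-D3(BJ)/def2-SVP, ωB97X-D/def2-SVP//B3LYP-D3(BJ)/def2-SVP raises the barrier, counted from the separated molecules, by 4.6 kcal/mol; both barriers are in electronic energy in the gas phase.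

What, then, are the barriers themselves, taken in the same order of levels? The geometry's own level yields a barrier that comes to 20.9 kcal/mol above the separated molecules, in electronic energy at B3LYP-D3(BJ)/def2-SVP in the gas phase. With the other basis set, the computed step has a barrier that comes to 19.5 kcal/mol above the separated molecules, in electronic energy at B3LYP-D3(BJ)/6-31G(d)//B3LYP-D3(BJ)/def2-SVP in the gas phase. The second functional brings a barrier that comes to 18.8 kcal/mol above the separated molecules, in electronic energy at PBE0-D3(BJ)/def2-SVP//B3LYP-D3(BJ)/def2-SVP in the gas phase. On its other basis set, the same saddle point shows a barrier that comes to 20.4 kcal/mol above the separated molecules, in electronic energy at PBE0-D3(BJ)/def2-TZVP//B3LYP-D3(BJ)/def2-SVP in the gas phase. The third functional gives a barrier that comes to 25.5 kcal/mol above the separated molecules, in electronic energy at ωB97X-D/def2-SVP//B3LYP-D3(BJ)/def2-SVP in the gas phase.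

One question is left: what separates the two sides of the step, each taken as relaxed molecules apart from one another? The geometry's own level yields a -103.4 kcal/mol reaction energy between the separate, relaxed molecules of the two sides, in electronic energy at B3LYP-D3(BJ)/def2-SVP in the gas phase. With the other basis set, the calculation has a -104.2 kcal/mol reaction energy between the separate, relaxed molecules of the two sides, in electronic energy at B3LYP-D3(BJ)/6-31G(d)//B3LYP-D3(BJ)/def2-SVP in the gas phase. The second functional brings a -104.3 kcal/mol reaction energy between the separate, relaxed molecules of the two sides, in electronic energy at PBE0-D3(BJ)/def2-SVP//B3LYP-D3(BJ)/def2-SVP in the gas phase. On its other basis set, the same two sides show a -103.5 kcal/mol reaction energy between the separate, relaxed molecules of the two sides, in electronic energy at PBE0-D3(BJ)/def2-TZVP//B3LYP-D3(BJ)/def2-SVP in the gas phase. The third functional gives a -104.4 kcal/mol reaction energy between the separate, relaxed molecules of the two sides, in electronic energy at ωB97X-D/def2-SVP//B3LYP-D3(BJ)/def2-SVP in the gas phase.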